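`C/[N:1]=[C:3](\C(F)F)[N-:6][N+:4]#[C:9]c1ccccc1`

The bond to make is C9-N1, and the drawing shows where it goes: `C/[N:1]=[C:3](\C(F)F)[N-:6][N+:4]#[C:9]c1ccccc1>>C[n:1]1[c:3](C(F)F)[n:6][n:4][c:9]1-c1ccccc1`. No bond on the left has to break outright.

I read the left side atom by atom. N1 carries the methyl group and is double-bonded to C3. C3 carries the difluoromethyl group and is joined to N6, which has the negative charge. N6 is joined to N4, which has the positive charge. N4 is triple-bonded to C9, and C9 carries the phenyl ring. So the chain runs N1, C3, N6, N4, C9, and joining its two ends gives a five-membered ring. The bonds inside the chain change as well. C3-N1 drops to a single bond. N6-C3 rises to a double bond. C9-N4 is triple on the left and is a ring bond on the right.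

The step drawn here, read from left to right, is a ring closure of an N-imidoyl nitrile imine to a 4H-1,2,4-triazole.

Now I want numbers. The saddle point and the minima on both sides were optimised at B3LYP-D3(BJ)/def2-SVP in the gas phase. Every other level here is a single point on those geometries. Two questions stay open. How high is the barrier to this closure? How much does that number differ from level to level, with the geometries held? Energies are given in electronic energy at B3LYP-D3(BJ)/def2-SVP in the gas phase and a barrier is counted from the reactant at its lowest located minimum, unless something else is named.

I take the shifts before the barriers. M06-2X/def2-TZVP comes up to start with. From B3LYP-D3(BJ)/def2-SVP to M06-2X/def2-TZVP//B3LYP-D3(BJ)/def2-SVP the barrier, counted from the reactant at its lowest located minimum, rises by 1.5 kcal/mol; both barriers are in electronic energy in the gas phase. Next I take PBE0-D3(BJ)/def2-SVP, which keeps the basis set of the geometry's own level. From B3LYP-D3(BJ)/def2-SVP to PBE0-D3(BJ)/def2-SVP//B3LYP-D3(BJ)/def2-SVP the barrier, counted from the reactant at its lowest located minimum, moves by 0.3 kcal/mol: the two values count as about the same; both barriers are in electronic energy in the gas phase.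

Now the barriers themselves. For closing C9-N1, the calculation gives a 4.4 kcal/mol barrier above the reactant at its lowest located minimum, in electronic energy at B3LYP-D3(BJ)/def2-SVP in the gas phase. The same saddle point carries a 5.9 kcal/mol barrier above the reactant at its lowest located minimum, in electronic energy at M06-2X/def2-TZVP//B3LYP-D3(BJ)/def2-SVP in the gas phase. For the third level I write down a 4.7 kcal/mol barrier above the reactant at its lowest located minimum, in electronic energy at PBE0-D3(BJ)/def2-SVP//B3LYP-D3(BJ)/def2-SVP in the gas phase.

One thing remains: the other end of the path, the closed ring with the methyl group on N1. Across the whole step I note a -55.7 kcal/mol reaction energy between the reactant and the product, each at its lowest located minimum, in electronic energy at B3LYP-D3(BJ)/def2-SVP in the gas phase. Then comes a -59.7 kcal/mol reaction energy between the reactant and the product, each at its lowest located minimum, in electronic energy at M06-2X/def2-TZVP//B3LYP-D3(BJ)/def2-SVP in the gas phase. I finish with a -61.3 kcal/mol reaction energy between the reactant and the product, each at its lowest located minimum, in electronic energy at PBE0-D3(BJ)/def2-SVP//B3LYP-D3(BJ)/def2-SVP in the gas phase.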